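We begin with what the forecaster had in front of it: the structures, the bonds that change, the level, the medium and the question. It had no number from the calculation. So let us put on the board what it saw, `C[C:2]1=[CH:7][C:9](=O)[C@:3]1(C)Oc1ccccc1>>C/[C:2]([CH:7]=[C:9]=O)=[C:3](\C)Oc1ccccc1`, and read the drawing slowly.

On the left we count a four-membered ring of C2, C7, C9 and C3. C9 carries the carbonyl oxygen, C7 carries one hydrogen and C2 carries a methyl group. C3 is the quaternary centre, with a methyl group and a phenoxy group on it. The ring double bond lies between C2 and C7. On the right the ring is open. C9-C3 breaks, C7-C2 drops to a single bond, and C2-C3 and C9-C7 each rise to a double bond. C3 keeps both of its groups, and C7, C9 and the oxygen now make up a ketene unit.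

The step drawn here, read from left to right, is an electrocyclic ring opening of a cyclobutenone to a vinylketene.

The drawing gives no height, no length and no position for the saddle point. Those three the forecaster had to reason toward.

The forecaster reasoned that the phenoxy group should act as a pi donor on the carbon whose sigma bond breaks. The forecaster argued that its lone pair could feed the developing orbital of that bond, and that this should ease the passage over the saddle point. The forecaster concluded that the barrier should lie under that of the unsubstituted ring. The forecaster pictured C9-C3 as clearly stretched at the saddle point, with the pi system only partly delocalized. The forecaster judged that losing the four-membered ring and forming a ketene should leave the energy balance close to even or slightly uphill. The forecaster inferred a central transition state, neither clearly early nor clearly late.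

Now we turn to the calculation, and we take the geometry, the bonds, the charges and the energy in that order. The saddle point it locates has a single imaginary frequency of 600i cm-1, and the path has a single stage.

For the breaking bond we write down C9-C3 measuring 1.58 Å at the reactant end of the path and C9-C3 measuring 2.12 Å at the transition state. The forecast of 2.10 Å for C9-C3 came out 0.02 Å too short, which counts as a hit.

To see how all four bonds stand, we need a measure of bonding. Charges are IAO charges and bond orders are Wiberg bond orders in the IAO basis, at B3LYP-D3(BJ)/def2-SVP. On the board we set down a C9-C3 bond order of 0.39 at the transition state, a C9-C7 bond order of 1.36 and a C2-C3 bond order of 1.26. Beside them goes a C7-C2 bond order of 1.36. C9-C3 has made 59% of its change in bond order. On where the saddle point stands along the path, the blind forecast that the transition state would be central holds: this is a central transition state.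

Next come the two ends of the breaking bond. The carbonyl carbon carries 0.35 e on C9 at the reactant end of the path and 0.37 e on C9 at the transition state. The carbon at the other end carries 0.18 e on C3 at the reactant end of the path and 0.13 e on C3 at the transition state.

That leaves the energy, the last thing on our list. What follows is electronic energy at ωB97M-V/def2-TZVP on geometries from B3LYP-D3(BJ)/def2-SVP in the gas phase wherever nothing else is named, with each barrier counted from the minimum at the reactant end of the path. The balance of the step comes out as a reaction energy in electronic energy between the minima at the two ends of the path at ωB97M-V/def2-TZVP//B3LYP-D3(BJ)/def2-SVP in the gas phase that comes to -1.8 kcal/mol. The climb comes out as a barrier in electronic energy above the minimum at the reactant end of the path at ωB97M-V/def2-TZVP//B3LYP-D3(BJ)/def2-SVP in the gas phase that comes to 38.6 kcal/mol. The blind forecast of 24.0 kcal/mol for the barrier in electronic energy above the minimum at the reactant end of the path at ωB97M-V/def2-TZVP//B3LYP-D3(BJ)/def2-SVP in the gas phase came out 14.6 kcal/mol too low.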